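Look at the two molecules as drawn before you think about any energy. The first is `Br[c:8]1[cH:2][cH:7]o[cH:9]1`, a five-membered ring with one oxygen in it. Where does the bromine sit? On C8, and C8 is joined to C2 on one side and to C9 on the other. C7 and C9 are the two ring carbons next to the oxygen, and each carries one hydrogen.

The second molecule is `CC(=O)[C:4](C)=[CH2:5]`. Its carbon-carbon double bond is C5-C4. C5 is a plain methylene end, while C4 bears both a methyl group and the acetyl group.

Now read the product, `CC(=O)[C@:4]1(C)[C@H:9]2O[C@H:7]([CH:2]=[C:8]2Br)[CH2:5]1`. Which bonds are new? C7-C5 forms and C9-C4 forms, two new bonds in the same step. C5-C4 drops to a single bond, as do C7-C2 and C8-C9, while C2-C8 rises to a double bond. So the bromine ends up on a double-bonded carbon, with C4, now carrying four carbon neighbours, joined to the C9 next to it. The oxygen stays between C7 and C9 as a bridge.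

At the saddle point the reacting atoms form a ring of six atoms, and the arrangement that was located is endo, with the enone s-cis.

Here is what you need to know before any energy appears: the level is B3LYP-D3(BJ)/def2-SVP in the gas phase and the energies are given in electronic energy, unless something else is named; a barrier is counted from the separated molecules. The saddle point and the minima on both sides were optimised there, and every other level is a single point on those structures.

Two questions are open. How high is the barrier at each level? And how does the reaction energy come out?

Start with the barriers: keeping the structures of the saddle point and of the minima on both sides as B3LYP-D3(BJ)/def2-SVP gave them, the barrier in electronic energy above the separated molecules in the gas phase is 14.3 kcal/mol at B3LYP-D3(BJ)/def2-SVP, 13.8 kcal/mol at B3LYP-D3(BJ)/6-31G(d), 16.2 kcal/mol at M06-2X/6-31G(d) and 19.8 kcal/mol at ωB97M-V/def2-TZVP.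

What about the reaction energies? Keep to the same order of levels. The geometry's own level yields a reaction energy in electronic energy between the separate, relaxed molecules of the two sides at B3LYP-D3(BJ)/def2-SVP in the gas phase that comes to -10.3 kcal/mol. With the other basis set you get a reaction energy in electronic energy between the separate, relaxed molecules of the two sides at B3LYP-D3(BJ)/6-31G(d)//B3LYP-D3(BJ)/def2-SVP in the gas phase that comes to -11.9 kcal/mol. Next comes a reaction energy in electronic energy between the separate, relaxed molecules of the two sides at M06-2X/6-31G(d)//B3LYP-D3(BJ)/def2-SVP in the gas phase that comes to -15.9 kcal/mol. The last single point returns a reaction energy in electronic energy between the separate, relaxed molecules of the two sides at ωB97M-V/def2-TZVP//B3LYP-D3(BJ)/def2-SVP in the gas phase that comes to -14.5 kcal/mol.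

Now set each barrier against that of the geometry's own level, again in the same order. To begin, in electronic energy in the gas phase, the change from B3LYP-D3(BJ)/def2-SVP to B3LYP-D3(BJ)/6-31G(d)//B3LYP-D3(BJ)/def2-SVP moves the barrier, counted from the separated molecules, by 0.4 kcal/mol, which counts as about the same. Then, in electronic energy in the gas phase, the change from B3LYP-D3(BJ)/def2-SVP to M06-2X/6-31G(d)//B3LYP-D3(BJ)/def2-SVP raises the barrier, counted from the separated molecules, by 1.9 kcal/mol. Finally, in electronic energy in the gas phase, the change from B3LYP-D3(BJ)/def2-SVP to ωB97M-V/def2-TZVP//B3LYP-D3(BJ)/def2-SVP raises the barrier, counted from the separated molecules, by 5.5 kcal/mol.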